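In `N#CC[C:9](CC#N)=[O+:7][O-:8]>>N#CC[C:9]1(CC#N)[O:7][O:8]1`, the bond to be made is C9-O8, and C9-O7 drops to a single bond. The drawing shows no bond that breaks, and the two oxygens stay joined to each other throughout. C9 carries two arms on both sides of the arrow, each a methylene group bearing a cyano group. On the left, O7 has a formal positive charge and O8 a formal negative charge. The product has no formal charges and holds a three-membered ring of one carbon and two oxygens.

As drawn, from left to right, this step is a closure of a carbonyl oxide to a dioxirane.

Where on the energy surface does this closure have its saddle point? The saddle point and the minima on both sides were optimised at B3LYP-D3(BJ)/def2-SVP, in gas phase. Every other level named below is a single point on those geometries.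

How high is the barrier at the geometry's own level, and where does the product lie? Energies are given in electronic energy at B3LYP-D3(BJ)/def2-SVP in the gas phase, unless something else is named, and a barrier is counted from the reactant at its lowest located minimum. The calculation gives the closure a barrier of 24.8 kcal/mol in electronic energy above the reactant at its lowest located minimum at B3LYP-D3(BJ)/def2-SVP in the gas phase. Between its two ends the step has a reaction energy in electronic energy between the separate, relaxed molecules of the two sides at B3LYP-D3(BJ)/def2-SVP in the gas phase that comes to -22.7 kcal/mol.

What does the step come to with another basis set and no dispersion term? Here the closure has a barrier of 23.7 kcal/mol in electronic energy above the reactant at its lowest located minimum at B3LYP/6-31G(d)//B3LYP-D3(BJ)/def2-SVP in the gas phase. For the two ends, the step shows a reaction energy in electronic energy between the separate, relaxed molecules of the two sides at B3LYP/6-31G(d)//B3LYP-D3(BJ)/def2-SVP in the gas phase that comes to -24.1 kcal/mol. Set against B3LYP-D3(BJ)/def2-SVP, B3LYP/6-31G(d)//B3LYP-D3(BJ)/def2-SVP lowers the barrier, counted from the reactant at its lowest located minimum, by 1.1 kcal/mol, both in electronic energy in the gas phase.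

With that basis set kept and the dispersion term put back, what does the step come to? The saddle point lies at a barrier of 23.3 kcal/mol in electronic energy above the reactant at its lowest located minimum at B3LYP-D3(BJ)/6-31G(d)//B3LYP-D3(BJ)/def2-SVP in the gas phase. The two ends of the closure stand at a reaction energy in electronic energy between the separate, relaxed molecules of the two sides at B3LYP-D3(BJ)/6-31G(d)//B3LYP-D3(BJ)/def2-SVP in the gas phase that comes to -23.9 kcal/mol. Set against B3LYP-D3(BJ)/def2-SVP, B3LYP-D3(BJ)/6-31G(d)//B3LYP-D3(BJ)/def2-SVP lowers the barrier, counted from the reactant at its lowest located minimum, by 1.5 kcal/mol, both in electronic energy in the gas phase.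

Two levels remain. They share one basis set, and each has a functional of its own. What does PBE0-D3(BJ)/def2-TZVP give for the step? The closure there has a barrier of 24.5 kcal/mol in electronic energy above the reactant at its lowest located minimum at PBE0-D3(BJ)/def2-TZVP//B3LYP-D3(BJ)/def2-SVP in the gas phase. Its two ends show a reaction energy in electronic energy between the separate, relaxed molecules of the two sides at PBE0-D3(BJ)/def2-TZVP//B3LYP-D3(BJ)/def2-SVP in the gas phase that comes to -25.8 kcal/mol. Set against B3LYP-D3(BJ)/def2-SVP, PBE0-D3(BJ)/def2-TZVP//B3LYP-D3(BJ)/def2-SVP moves the barrier, counted from the reactant at its lowest located minimum, by 0.3 kcal/mol, which counts as about the same, both in electronic energy in the gas phase.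

And what comes out at ωB97X-D/def2-TZVP, the last level on these geometries? The step has a barrier of 24.2 kcal/mol in electronic energy above the reactant at its lowest located minimum at ωB97X-D/def2-TZVP//B3LYP-D3(BJ)/def2-SVP in the gas phase. Between the open form and the ring lies a reaction energy in electronic energy between the separate, relaxed molecules of the two sides at ωB97X-D/def2-TZVP//B3LYP-D3(BJ)/def2-SVP in the gas phase that comes to -26.8 kcal/mol. Set against B3LYP-D3(BJ)/def2-SVP, ωB97X-D/def2-TZVP//B3LYP-D3(BJ)/def2-SVP moves the barrier, counted from the reactant at its lowest located minimum, by 0.6 kcal/mol, which counts as about the same, both in electronic energy in the gas phase.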